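In `Br[C:3]#[N+:5][O-:9]` a bromine sits on C3, and O9 carries the formal negative charge next to the positively charged N5. In `CC(=O)/[CH:1]=[CH:8]/Cl` an acetyl group stands on C1 and a chlorine on C8. The product `CC(=O)[C@H:1]1[O:9][N:5]=[C:3](Br)[C@@H:8]1Cl` is a ring of five atoms as drawn.

Which bonds must change? C3-C8 forms and O9-C1 forms. C3-N5 drops to a double bond, and C8-C1 drops to a single bond.

How high should the climb be? The forecaster reasoned that the acetyl group and the chlorine pull electron density out of the alkene. It reasoned that the bromine makes the dipole more electrophilic, and mistakenly took this to mean that the filled orbital of the dipole would meet the empty orbital of the alkene across a narrow gap; a more electrophilic dipole instead narrows the gap between its own empty orbital and the filled orbital of the alkene. It expected the s-cis arrangement of the enone to add some cost to the climb.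

How much energy should be set free? The forecaster argued that two pi bonds would be traded for two sigma bonds. It thought that the lost conjugation of the acetyl group and the eclipsing of chlorine and acetyl group would take something back, but it was mistaken about the eclipsing, as the two stand trans on the ring and cannot eclipse each other.

A convention comes before any energy: unless something else is named, an energy here is an electronic energy at ωB97M-V/def2-TZVP on geometries from B3LYP-D3(BJ)/def2-SVP in the gas phase, and a barrier is counted from the separated molecules. For this saddle point, whose reacting atoms form a ring of five atoms, the calculation finds a barrier of 9.0 kcal/mol in electronic energy above the separated molecules at ωB97M-V/def2-TZVP//B3LYP-D3(BJ)/def2-SVP in the gas phase. On the height of the climb, the blind forecast of 12.0 kcal/mol for the barrier in electronic energy above the separated molecules at ωB97M-V/def2-TZVP//B3LYP-D3(BJ)/def2-SVP in the gas phase was 3.0 kcal/mol too high. The two sides of the step are separated by a -54.2 kcal/mol reaction energy in electronic energy between the separate, relaxed molecules of the two sides at ωB97M-V/def2-TZVP//B3LYP-D3(BJ)/def2-SVP in the gas phase. The blind forecast of -43.0 kcal/mol for the reaction energy in electronic energy between the separate, relaxed molecules of the two sides at ωB97M-V/def2-TZVP//B3LYP-D3(BJ)/def2-SVP in the gas phase was 11.2 kcal/mol too high.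

What does the kind of energy do to the number? With the vibrations in their ground state, going from electronic energy to electronic energy with zero-point energy at B3LYP-D3(BJ)/def2-SVP in the gas phase moves the barrier, counted from the separated molecules, by 0.6 kcal/mol, which counts as about the same. Next, going from electronic energy to enthalpy at B3LYP-D3(BJ)/def2-SVP in the gas phase moves the barrier, counted from the separated molecules, by 0.2 kcal/mol, which counts as about the same. For the free energy, going from electronic energy to free energy (harmonic, 1 atm) at B3LYP-D3(BJ)/def2-SVP in the gas phase raises the barrier, counted from the separated molecules, by 12.9 kcal/mol. With the other treatment of the low modes the saddle point has a barrier of 22.1 kcal/mol in free energy (low modes after Grimme, 1 atm) above the separated molecules at ωB97M-V/def2-TZVP//B3LYP-D3(BJ)/def2-SVP in the gas phase.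

Which standard state is meant? The standard state of a free energy for dissolved species takes every species at a concentration of one mole per litre, whereas the gas-phase convention takes each at a pressure of one atmosphere. On that footing the computed value is a barrier of 20.0 kcal/mol in free energy (harmonic, 1 M) above the separated molecules at ωB97M-V/def2-TZVP//B3LYP-D3(BJ)/def2-SVP in the gas phase.

What do other levels make of the same geometries? Side by side, keeping the structures of the saddle point and of the minima on both sides as B3LYP-D3(BJ)/def2-SVP gave them, the barrier in electronic energy above the separated molecules in the gas phase is 4.2 kcal/mol at B3LYP-D3(BJ)/def2-SVP, 6.5 kcal/mol at B3LYP-D3(BJ)/def2-TZVP, 12.2 kcal/mol at M06-2X/def2-TZVP, 4.9 kcal/mol at PBE0-D3(BJ)/def2-SVP and 9.0 kcal/mol at ωB97M-V/def2-TZVP. Against the geometry's own level, in electronic energy in the gas phase, the change from B3LYP-D3(BJ)/def2-SVP to M06-2X/def2-TZVP//B3LYP-D3(BJ)/def2-SVP raises the barrier, counted from the separated molecules, by 8.0 kcal/mol.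

What does a surrounding medium do? For toluene, going from the gas phase to a conductor-like polarizable continuum model of toluene at B3LYP-D3(BJ)/def2-SVP, in electronic energy, raises the barrier, counted from the separated molecules, by 1.2 kcal/mol. For acetonitrile, going from the gas phase to a conductor-like polarizable continuum model of acetonitrile at B3LYP-D3(BJ)/def2-SVP, in electronic energy, raises the barrier, counted from the separated molecules, by 2.2 kcal/mol. In the second model of acetonitrile, going from the gas phase to the SMD (solvation model based on density) continuum model of acetonitrile at B3LYP-D3(BJ)/def2-SVP, in electronic energy, raises the barrier, counted from the separated molecules, by 1.3 kcal/mol.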